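The ring of reacting atoms at the saddle point is read from the step as drawn: `Cl[C:2]#[N+:1][O-:8].C[C:6](C)=[CH:4]c1ccccc1>>C[C:6]1(C)[C:2](Cl)=[N:1][O:8][C@@H:4]1c1ccccc1`. The step drawn here, read from left to right, is a 1,3-dipolar cycloaddition of a nitrile oxide to an alkene. At the saddle point that ring holds five atoms: C2, N1 and O8 from the nitrile oxide, C4 and C6 from the alkene.

The nitrile oxide `[O-:8][N+:1]#[C:2]Cl` is a chain of C2, N1 and O8, with a chlorine on C2. C2-N1 is drawn as a triple bond, N1 carries a formal positive charge, and O8, the terminal atom, carries a formal negative charge. The alkene `C[C:6](C)=[CH:4]c1ccccc1` has its double bond between C4 and C6. C6 bears two methyl groups, and C4 bears one hydrogen and a phenyl group.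

Two bonds form. C2-C6 joins the carbon of the nitrile oxide to the carbon with the two methyl groups, and O8-C4 joins the oxygen to the carbon with the phenyl group. C6-C4 drops to a single bond. C2-N1, triple in the nitrile oxide, is a double bond in the product. O8-N1 is drawn as a single bond on both sides of the arrow. The chlorine, the two methyl groups and the phenyl group keep their bonds, and every atom of both reactants stands in the product.

The product `C[C:6]1(C)[C:2](Cl)=[N:1][O:8][C@@H:4]1c1ccccc1` has a new ring of five atoms and carries no formal charge. In that ring C2 bears the chlorine, C6 has four carbon neighbours, and C4 is a stereocentre, drawn with one configuration.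

B3LYP-D3(BJ)/def2-SVP for energies, geometries and harmonic frequencies alike, ideal gases at 298.15 K and 1 atm each; in this class two molecules meet at the saddle point, and barriers count from the separated molecules. A Gibbs free energy of activation adds to the electronic barrier the changes in zero-point energy, thermal enthalpy and, times minus the temperature, entropy. 5.2 kcal/mol in electronic energy, 19.1 kcal/mol in free energy: a correction of +13.9 kcal/mol. Two molecules become one unit at the saddle point, so free motion turns into vibration: the entropy term alone comes to +14.0 kcal/mol. Four in five of 1,460 counted reactions of the class show a correction from +11.6 kcal/mol to +14.5 kcal/mol, median +13.2 kcal/mol; here it lies inside that range. Adding 13.2 kcal/mol to the electronic barrier of each of these reactions gave the one in free energy to within 1.6 kcal/mol in at least four cases in five: the margin to keep. 5.2 kcal/mol plus 13.2 kcal/mol makes 18.4 kcal/mol; computed: 19.1 kcal/mol; the gap, 0.7 kcal/mol, lies inside the margin.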